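`C[C:7](C)=[S+:3][O-:1].FC(F)[C:4]1=[CH:9]CCC1`

Two methyl groups sit on C7 of the sulfine `C[C:7](C)=[S+:3][O-:1]`. C7 is double-bonded to S3, which bears a formal positive charge and carries O1 with a formal negative charge. In the alkene `FC(F)[C:4]1=[CH:9]CCC1` the double bond joins C4 and C9, both members of a five-membered carbon ring. C4 carries the difluoromethyl group, and C9 carries a single hydrogen. C7 and C4 have no hydrogen on them.

Written out, the step is `C[C:7](C)=[S+:3][O-:1].FC(F)[C:4]1=[CH:9]CCC1>>C[C:7]1(C)[S:3][O:1][C@@:4]2(C(F)F)CCC[C@@H:9]12`. The drawing calls for two new bonds: C7-C9 forms, and O1-C4 forms. C7-S3 drops to a single bond, and C9-C4 drops to a single bond. The atoms C7, S3, O1, C4 and C9 end up as a new five-membered ring fused to the old carbon ring, and the product carries no formal charges.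

As drawn, from left to right, this step is a 1,3-dipolar cycloaddition of a sulfine (a thiocarbonyl oxide) to an alkene. The group on the reacting carbon of the ring sits under the dipole's middle atom, and the ring that holds the reacting double bond points away from that atom.

Three things stay open. How much energy does it take to reach the saddle point? How far does that figure move when the method changes and the structures stay put? What does the step leave behind at the end of its path?

One saddle point carries several correct numbers under the name "the barrier", and each one needs its label. Here the convention comes before any figure: what follows is electronic energy at ωB97M-V/def2-TZVP on geometries from B3LYP-D3(BJ)/def2-SVP in the gas phase wherever nothing else is named, with each barrier counted from the separated molecules. The calculation puts this saddle point at a barrier in electronic energy above the separated molecules at ωB97M-V/def2-TZVP//B3LYP-D3(BJ)/def2-SVP in the gas phase that comes to 23.5 kcal/mol.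

Other methods, applied to the same structures, give other figures. Keeping the structures of the saddle point and of the minima on both sides as B3LYP-D3(BJ)/def2-SVP gave them, the barrier in electronic energy above the separated molecules in the gas phase is 11.5 kcal/mol at B3LYP-D3(BJ)/def2-SVP, 12.0 kcal/mol at PBE0-D3(BJ)/def2-SVP, 21.9 kcal/mol at PBE0-D3(BJ)/def2-TZVP, 20.2 kcal/mol at ωB97X-D/6-311+G(d,p) and 23.5 kcal/mol at ωB97M-V/def2-TZVP. I read these against the method that built the geometries, one swap at a time. Going from B3LYP-D3(BJ)/def2-SVP to PBE0-D3(BJ)/def2-SVP//B3LYP-D3(BJ)/def2-SVP, in electronic energy in the gas phase, moves the barrier, counted from the separated molecules, by 0.5 kcal/mol, which counts as about the same. The second swap runs like this: going from B3LYP-D3(BJ)/def2-SVP to PBE0-D3(BJ)/def2-TZVP//B3LYP-D3(BJ)/def2-SVP, in electronic energy in the gas phase, raises the barrier, counted from the separated molecules, by 10.4 kcal/mol. The third swap completes the comparison: going from B3LYP-D3(BJ)/def2-SVP to ωB97X-D/6-311+G(d,p)//B3LYP-D3(BJ)/def2-SVP, in electronic energy in the gas phase, raises the barrier, counted from the separated molecules, by 8.7 kcal/mol.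

Where does the step lead once the ring of `CC1(C)SO[C@@]2(C(F)F)CCC[C@@H]12` has closed? The step ends with a reaction energy in electronic energy between the minima at the two ends of the path at B3LYP-D3(BJ)/def2-SVP in the gas phase that comes to -31.0 kcal/mol. The step also ends with a reaction energy in electronic energy between the minima at the two ends of the path at ωB97M-V/def2-TZVP//B3LYP-D3(BJ)/def2-SVP in the gas phase that comes to -26.7 kcal/mol.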